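`CCO[C@]1(C)C[C@H:6]2[CH:3]=[N:9][C@@H:8]1[N:2]=[N:4]2`

A: The bonds to name are C6-N4 and N2-C8, which have to break; no bond has to be made between atoms that start apart. The reaction as drawn is `CCO[C@]1(C)C[C@H:6]2[CH:3]=[N:9][C@@H:8]1[N:2]=[N:4]2>>CCO[C@]1(C)C[CH:6]=[CH:3][N:9]=[CH:8]1.[N:4]#[N:2]`.

B: What holds those two bonds in the reactant?

A: The reactant is bicyclic, with C6 and C8 as its bridgeheads. Three bridges join them: N4 and N2 with a double bond between them, C3 and N9 with a double bond between them, and a methylene joined to a quaternary carbon that carries an ethoxy group and a methyl group. C6 is bonded to N4, C3 and the methylene. C8 is bonded to N2, N9 and the quaternary carbon.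

B: And the bonds that stay in place but change their order?

A: C6-C3 rises to a double bond, C8-N9 rises to a double bond, and N9-C3 drops to a single bond. N4-N2 goes from double to triple in `N#N`.

B: What is left as the ring?

A: The other product is `CCO[C@@]1(C)[CH:8]=[N:9][CH:3]=[CH:6]C1`, a six-membered ring that holds one nitrogen. Read around it, the ring runs from the quaternary carbon through the methylene, C6, C3 and N9 to C8.

B: Does any hydrogen change its place?

A: No. C6, C3 and C8 each carry one hydrogen on both sides of the arrow, and the quaternary carbon keeps its ethoxy group and its methyl group.

A: The step drawn here, read from left to right, is a retro-Diels-Alder loss of dinitrogen from the bicyclic adduct of an azine and an alkene.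

B: Then what is open? Where on the path does the transition state lie, how high is it, and do C6-N4 and N2-C8 change together or one after the other?

A: Take them along the path. By bond order is meant the Wiberg bond order in the IAO basis. Unless something else is named, an energy here is an electronic energy at B3LYP-D3(BJ)/def2-SVP in the gas phase, and a barrier is counted from the minimum at the reactant end of the path.

B: Where is the transition state, then?

A: The transition state comes at 27% of the stretch of the path in which the bonds change. Judged by how far the bond changes have come, the transition state is early.

B: Which point of the path lies near that saddle?

A: Look at the two breaking bonds and the energy there. 25% into the stretch of the path in which the bonds change, the electronic energy at B3LYP-D3(BJ)/def2-SVP in the gas phase stands at 7.6 kcal/mol above the minimum at the reactant end of the path; C6-N4 is 1.86 Å long (bond order 0.57), N2-C8 is 1.76 Å long (0.62).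

B: How high is the barrier?

A: The calculation gives a 7.6 kcal/mol barrier in electronic energy above the minimum at the reactant end of the path at B3LYP-D3(BJ)/def2-SVP in the gas phase. Beside it stands a 10.8 kcal/mol barrier in electronic energy above the minimum at the reactant end of the path at ωB97M-V/def2-TZVP//B3LYP-D3(BJ)/def2-SVP in the gas phase.

B: Do the two bonds change together or one after the other?

A: C6-N4 is half changed at 32% of the stretch of the path in which the bonds change. N2-C8 is half changed at 36% of that stretch.

B: Is there a stop along the way, a minimum between the two ends?

A: The path runs in one stage.

B: What do the same two bonds show beyond the saddle?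

A: 75% into the stretch of the path in which the bonds change, the electronic energy at B3LYP-D3(BJ)/def2-SVP in the gas phase stands at 12.6 kcal/mol below the minimum at the reactant end of the path; C6-N4 is 2.37 Å long (bond order 0.10), N2-C8 is 2.26 Å long (0.12). The point at 75% of that stretch is not the path's end: its energy stands 19.7 kcal/mol above the minimum at the product end of the path. In the calculation the step has a reaction energy of -32.3 kcal/mol in electronic energy between the minima at the two ends of the path at B3LYP-D3(BJ)/def2-SVP in the gas phase.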